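`O[CH:6]=[CH2:2].C[O:4][CH3:5]`

C5-C2 and O4-C6 have to be made and C5-O4 has to be broken in `O[CH:6]=[CH2:2].C[O:4][CH3:5]>>C[O:4][CH:6](O)[CH2:2][CH3:5]`. The steps of one class all share one pattern of changing bonds between the same elements; in this step a carbon-carbon bond forms, a carbon-oxygen bond forms, a carbon-oxygen bond breaks and a carbon-carbon double bond becomes a single bond; the members are steps that start from two molecules, taken from a public data set and computed anew. The sorting looks at the changing bonds and at which of them share an atom, at nothing beyond in the molecules; the members hold up to 10 non-hydrogen atoms. One molecule is ethenol, a two-carbon alkene. Its C6 carries a hydroxyl group and one hydrogen, and its C2 is a methylene end with two hydrogens. The other molecule is dimethyl ether, with O4 bonded to two methyl groups; C5 is the carbon of one of them. The four reacting atoms start out as two bonded pairs, C5 with O4 in the ether and C6 with C2 in ethenol. C5-O4 breaks, which splits the ether into a methyl group around C5 and a methoxy group around O4. C5-C2 forms at the methylene end. O4-C6 forms at the hydroxyl-bearing carbon. Each new bond joins one atom of the ether to one atom of ethenol. C6-C2 drops to a single bond. At the saddle point C5, O4, C6 and C2 make up a ring of four atoms. New in the product is a three-carbon chain of C5, C2 and C6, with a methyl group at the C5 end. C6 now bears the hydroxyl group, the methoxy oxygen O4, one hydrogen and C2, and C2 bears two hydrogens, C6 and C5. In this class two molecules meet at the saddle point; its barriers here are measured from the separated molecules, at B3LYP-D3(BJ)/def2-SVP, on that level's own geometries and harmonic frequencies, each gas ideal at 1 atm, 298.15 K. A Gibbs free energy of activation adds to the electronic barrier the changes in zero-point energy, thermal enthalpy and, times minus the temperature, entropy. For this step the calculation gives 75.2 kcal/mol in electronic energy and 84.7 kcal/mol in free energy: its correction is +9.5 kcal/mol. The entropy term alone comes to +11.1 kcal/mol: at the saddle point two molecules move as one unit, and free motion has turned into vibration. In the 170 steps counted for this class the median correction is +12.6 kcal/mol, four in five from +9.8 kcal/mol to +14.2 kcal/mol; this step's correction lies under that range. For a further step of the class: its electronic barrier plus 12.6 kcal/mol, margin 2.8 kcal/mol: enough in at least four of five counted steps. Here: 75.2 kcal/mol plus 12.6 kcal/mol makes 87.8 kcal/mol, against 84.7 kcal/mol computed: 3.1 kcal/mol apart, outside the margin.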